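In `C/[CH:5]=[CH:4]\O.C/[CH:1]=[N:3]/[CH3:8]>>C[CH2:5][CH:4](O)[CH:1](C)[N:3]=[CH2:8]` the bonds to make are C1-C4 and H8-C5, and the bond to break is C8-H8. The rest is bookkeeping on bonds that stay in place: C8-N3 rises to a double bond, C1-N3 drops to a single bond, and C4-C5 drops to a single bond. Read as a scheme on a whiteboard, the methyl carbon C8 on nitrogen gives up H8 to C5, the carbon of the enol that carries a methyl group. C1, the imine carbon, ends up joined to C4, the carbon with the hydroxyl group. At the saddle point the reacting atoms form a ring of six atoms: C1, C4, C5, H8, C8 and N3.

The saddle point and the minima on both sides were optimised at B3LYP-D3(BJ)/def2-SVP in the gas phase, and each other level here is a single point on those structures. When I plan a reaction I want a figure for the climb, and I want to know what that figure depends on. How high is the barrier at the level of the optimisation? What do the other two levels give, and how far apart are the answers?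

The level is B3LYP-D3(BJ)/def2-SVP in the gas phase and the energies are given in electronic energy, unless something else is named; a barrier is counted from the separated molecules. For this saddle point the calculation arrives at a 29.3 kcal/mol barrier in electronic energy above the separated molecules at B3LYP-D3(BJ)/def2-SVP in the gas phase.

Next in line comes a 36.9 kcal/mol barrier in electronic energy above the separated molecules at B3LYP/def2-SVP//B3LYP-D3(BJ)/def2-SVP in the gas phase. The last level has another functional and another basis set in its name, and there the calculation arrives at a 35.3 kcal/mol barrier in electronic energy above the separated molecules at M06-2X/def2-TZVP//B3LYP-D3(BJ)/def2-SVP in the gas phase.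

Now the gaps, taken in the same order, beginning with the dispersion term. At B3LYP-D3(BJ)/def2-SVP, in electronic energy, the D3(BJ) dispersion term lowers the barrier, counted from the separated molecules, by 7.7 kcal/mol. For the last level, set against B3LYP-D3(BJ)/def2-SVP, M06-2X/def2-TZVP//B3LYP-D3(BJ)/def2-SVP raises the barrier, counted from the separated molecules, by 6.0 kcal/mol, both in electronic energy in the gas phase.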